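Let me start you at the reacting atoms of this reaction: `CC[C:8](CC)([CH2:5]C(F)F)[S@@:7](C)=[O:9]>>CC[C:8](CC)=[CH:5]C(F)F.C[S:7][OH:9]`. The step drawn here, read from left to right, is a sulfoxide syn elimination.

What sits on C8? You find two ethyl groups, S7 and C5, and no hydrogen. Its neighbour C5 is a methylene carbon: it carries H5, a second hydrogen and a difluoromethyl group. And on S7? There you have a methyl group and O9, drawn with a double bond, and the drawing specifies the configuration at sulfur.

Now look at the right-hand side, where you have two molecules. One is `CC[C:8](=[CH:5]C(F)F)CC`, an alkene: C5-C8 rises to a double bond, with the two ethyl groups on C8, and the difluoromethyl group and one hydrogen on C5. The other is `C[S:7][OH:9]`, methanesulfenic acid, in which S7 holds its methyl group and a single bond to O9.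

Which bond is new, and which are gone? H5 passes from C5 to O9: H5-O9 forms and H5-C5 breaks. The second bond you lose is C8-S7, which breaks and separates the sulfur fragment from the carbon skeleton.

The energies are electronic, in the gas phase; a reaction energy is the difference between the separate, relaxed molecules of the two sides; the geometries come from B3LYP-D3(BJ)/def2-SVP and stay the same at both levels. This step's reaction energy is 12.6 kcal/mol at B3LYP-D3(BJ)/def2-SVP and 16.4 kcal/mol at ωB97M-V/def2-TZVP; the shift is +3.8 kcal/mol. In this class, with 121 steps counted, the median shift is +6.0 kcal/mol and eight of ten fall between +4.6 kcal/mol and +7.3 kcal/mol; not among those counted, this step lies under that span. As to a further step of the class, the estimate of the reaction energy at ωB97M-V/def2-TZVP is the value at B3LYP-D3(BJ)/def2-SVP plus 6.0 kcal/mol, with a margin of 1.4 kcal/mol, that span's farthest reach from its median; that margin is on the change of level alone. On this step: 12.6 kcal/mol plus 6.0 kcal/mol gives 18.6 kcal/mol; at ωB97M-V/def2-TZVP the calculation gives 16.4 kcal/mol, a gap of 2.2 kcal/mol, outside the margin; the rule aside, 3.8 kcal/mol separates the value at B3LYP-D3(BJ)/def2-SVP from the value at ωB97M-V/def2-TZVP.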